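At the reactant end of the path, before any bond has started to change, two molecules are present: the amine borane `[BH3-][NH3+]` and the ketone `CC(=O)Cc1ccco1`. The reaction as drawn, with labels on the reacting atoms, is `[BH3-:7][NH3+:4].C[C:6](Cc1ccco1)=[O:2]>>[BH2:7][NH2:4].C[C@@H:6](Cc1ccco1)[OH:2]`. The step drawn here, read from left to right, is a transfer of two hydrogens from an amine borane to a carbonyl group.

In the amine borane, boron B7 and nitrogen N4 are joined by a single bond. B7 carries three hydrogens and a formal negative charge; N4 carries three hydrogens and a formal positive charge. Two of these hydrogens are named here after the atoms they start on: H7 on B7 and H4 on N4. The other two hydrogens on B7 and the other two on N4 stay on their atoms through the step. The ketone has its carbonyl group at C6, with O2 as the carbonyl oxygen. As drawn, C6 bears no hydrogen; its two further groups are a methyl group and a methylene group. The methylene carbon is attached to a furan ring, at the ring carbon next to the ring oxygen. That ring has five members, four carbons and one oxygen, and it carries no other substituent.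

Two bonds form in the step, H7-C6 and H4-O2, and two bonds break, B7-H7 and H4-N4. Read along the atoms, the two hydrogens leave the neighbouring pair B7 and N4 and arrive at the neighbouring pair C6 and O2: H7 on the carbon, H4 on the oxygen. C6-O2 drops to a single bond. C6 then holds four single bonds, to the former H7, to O2, to the methyl group and to the methylene group, and it is drawn as a stereocentre of one configuration. O2 becomes the oxygen of a hydroxyl group, holding the former H4. The product from the ketone is thus the secondary alcohol `C[C@H](O)Cc1ccco1`. The product from the amine borane is `[BH2:7][NH2:4]`, in which B7 and N4 each bear two hydrogens and the formal charges of the reactant are gone. No bond of the furan ring, the methyl group or the methylene group stands among those that change.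

How far a bond has come means the share that it has made of its change in Wiberg bond order between the path's two ends; energies are electronic, at B3LYP-D3(BJ)/def2-SVP, in the gas phase, counted from the complex of the two partners. This step's barrier is 12.1 kcal/mol and its reaction energy -14.8 kcal/mol. The saddle point in numbers: H4-O2 1.36 Å (bond order 0.30), H7-C6 1.38 Å (bond order 0.42), H4-N4 1.15 Å (bond order 0.59) and B7-H7 1.37 Å (bond order 0.51). 39%: so far, on the mean, the four forming and breaking bonds have come at the saddle point; over 97 steps of the class, computed alike, the median is 38%, and the middle eight tenths run from 35% to 41%: this step lies inside that span. Of these steps the half with a reaction energy of -15.3 kcal/mol or under has its saddle points at a median of 38%, the other half at 39%: within a point of each other: in this class the two halves do not part; this step is of the less downhill half. From class to class: of the 87 classes computed alike, the third whose median reaction energies are the most downhill (-107.9 kcal/mol to -31.5 kcal/mol) has its classes' saddle points at a median of 27%, the middle third 39%, the third at the uphill end (-9.5 kcal/mol to +39.7 kcal/mol) 51%; this step's class, at -15.3 kcal/mol, is of the middle third; for related steps textbooks know this direction, the more downhill the earlier the saddle point, as the Hammond postulate. On a next step of this step's class allow for 3 points to either side of the class's median: eight of ten or more of its steps lie within that.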